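`CC(C)C[C:9]1=[CH:7][CH:6]=[CH:2][C@H:8]1[SiH3:5]`

Which neighbour of C8 receives the silyl group: C2, which carries a hydrogen, or C9, which carries the isobutyl chain? A sceptic starts with what is drawn and leaves the rest open. The starting molecule is `CC(C)C[C:9]1=[CH:7][CH:6]=[CH:2][C@H:8]1[SiH3:5]`, a ring of five carbons. Si5 is bonded to C8, the one ring atom that has no double bond, and the ring's double bonds are C2-C6 and C7-C9. C8 has two ring neighbours, C2 and C9. The silyl group can step to either one.

Path 1 is drawn as `CC(C)C[C:9]1=[CH:7][CH:6]=[CH:2][C@H:8]1[SiH3:5]>>CC(C)C[C:9]1=[CH:8][C@H:2]([SiH3:5])[CH:6]=[CH:7]1`. Si5-C8 breaks and Si5-C2 forms. C8-C9 and C6-C7 rise to double bonds, while C2-C6 and C7-C9 drop to single bonds. C2 is now the saturated ring atom, bearing its hydrogen and the silyl group.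

Path 2 is drawn as `CC(C)C[C:9]1=[CH:7][CH:6]=[CH:2][C@@H:8]1[SiH3:5]>>CC(C)C[C@@:9]1([SiH3:5])[CH:7]=[CH:6][CH:2]=[CH:8]1`, with the reactant written as the mirror image of the first, though the hand is arbitrary and either enantiomer can take either path. Again Si5-C8 breaks, but now Si5-C9 forms. C8-C2 and C7-C6 rise to double bonds, while C9-C7 and C6-C2 drop to single bonds. C9 ends up saturated, holding the silyl group and the isobutyl chain on one carbon. In both products C8 keeps its hydrogen, and no bond of the chain is drawn as changing.

The two paths thus share the bond that breaks and part over the bond that forms. What has to be known to tell them apart? The saddle points need a yardstick, and here it is this: charges are IAO charges and bond orders are Wiberg bond orders in the IAO basis, at B3LYP-D3(BJ)/def2-SVP. With that settled, the questions can be put in turn. How far has each new bond come at its transition state? How high does each path reach? Does anything at the two transition states differ?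

Take the new bonds one path at a time. For the migration to C2, Si5-C2 has made 52% of its change in bond order at the transition state of path 1. For the migration to C9, Si5-C9 has made 53% of its change in bond order at the transition state of path 2. Where does that leave each saddle point along its own path? The transition state is central in both paths.

Heights are the next thing to pin down, and they need a convention of their own: unless something else is named, an energy here is an electronic energy at ωB97M-V/def2-TZVP on geometries from B3LYP-D3(BJ)/def2-SVP in the gas phase and a barrier is counted from the reactant at its lowest located minimum. With the two paths set side by side, the barrier in electronic energy above the reactant at its lowest located minimum at ωB97M-V/def2-TZVP//B3LYP-D3(BJ)/def2-SVP in the gas phase on path 2, 13.6 kcal/mol, and that on path 1, 13.4 kcal/mol, are about the same. How wide is the gap between them? The barrier in electronic energy above the reactant at its lowest located minimum at ωB97M-V/def2-TZVP//B3LYP-D3(BJ)/def2-SVP in the gas phase of path 1 and that of path 2 lie 0.2 kcal/mol apart, which counts as about the same. As for a verdict, path 1 and path 2 lie too close to name a winner.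

What, then, differs between the two transition states? Start with the end that Si5 leaves: the two paths are about the same in the share of its change in bond order that Si5-C8 has made, the charge on Si5 and the charge on C8, all at the transition state. The receiving carbons are another matter, as C2 carries a hydrogen and C9 the isobutyl chain. What charge does each of them hold? The optimised saddle points show a charge of -0.25 e on C2 at the transition state of path 1 and a charge of -0.09 e on C9 at the transition state of path 2.

And the ends of the paths? The product of path 1 is `CC(C)CC1=C[C@H]([SiH3])C=C1`, and that of path 2 is `CC(C)CC1([SiH3])C=CC=C1`. Set against each other, the reaction energy in electronic energy between the reactant and the product, each at its lowest located minimum at ωB97M-V/def2-TZVP//B3LYP-D3(BJ)/def2-SVP in the gas phase on path 2, 3.5 kcal/mol, is higher than that on path 1, 0.0 kcal/mol.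

One check remains for the sceptic: how do the barriers read at the level of the geometries themselves? The barrier in electronic energy above the reactant at its lowest located minimum at B3LYP-D3(BJ)/def2-SVP in the gas phase on path 2, 15.3 kcal/mol, and that on path 1, 14.7 kcal/mol, are about the same.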